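What the forecaster could see was a pair of drawn structures, the list of bonds that change, and the name of the method and the medium. What it could not see was any computed energy, length or bond order. The reaction as drawn is `C[O-:9].C=C[CH2:4][F:3]>>C=C[CH2:4][O:9]C.[F-:3]`. An oxygen anion carrying a methyl group meets a three-carbon chain with a vinyl group at one end and a fluorine on the methylene carbon C4 at the other. O9-C4 forms and C4-F3 breaks, and fluoride leaves as a free anion. To fix the names used below, partner A is `C[O-:9]`, which bears O9, and partner B is `C=C[CH2:4][F:3]`, which bears F3 and C4.

The forecaster pictured a substitution in which O9 would approach C4 from the side opposite F3. It reasoned that fluoride should be a poor leaving group, since the carbon-fluorine bond was thought to be short and strong. The forecaster argued that this should push the barrier up, and that the bond would have to be stretched considerably before the saddle point. Against this, the forecaster thought that the neighbouring vinyl group should bring the barrier down by overlap with the orbital developing on C4. It reasoned that a strong, compact alkoxide should have its new bond fairly advanced at the saddle point. From these opposing influences the forecaster concluded that the barrier would be moderate. On the look of the saddle point, the forecaster assumed that the two partial bonds would be extended almost symmetrically, and that the transition state would therefore be central.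

The geometry comes first, beginning with the bond to the incoming oxygen. The optimised saddle point has O9-C4 at 2.14 Å at the transition state, against O9-C4 at 1.43 Å at the product end of the path. The blind forecast of 2.00 Å for O9-C4 at the transition state was 0.14 Å too short, which counts as a hit. The bond to the leaving fluorine starts from C4-F3 at 1.42 Å at the reactant end of the path, and the same saddle point shows C4-F3 at 1.80 Å at the transition state. For this second distance, the forecast of 1.90 Å for C4-F3 was 0.10 Å too long, which counts as a hit. Taken together, though, the two partial bonds are extended less symmetrically than the forecaster assumed, with O9-C4 the more stretched. The three atoms involved make an angle O9-C4-F3 of 170° at the transition state, and the path runs in one stage.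

An energy needs a convention before it can be quoted: the level is ωB97X-D/def2-TZVP//B3LYP-D3(BJ)/ma-def2-SVP (with p functions on hydrogen) in a conductor-like polarizable continuum model of acetonitrile and the energies are given in electronic energy, unless something else is named; a barrier is counted from the separated molecules; the geometries were optimised in that medium too. The cost of reaching the saddle point can be divided between the two molecules at the level of the geometry, where the 0.2 kcal/mol of electronic energy to distort partner A, the 19.9 kcal/mol of electronic energy to distort partner B and the electronic interaction energy of -10.8 kcal/mol between them add up to the barrier of 9.3 kcal/mol in electronic energy above the separated molecules at B3LYP-D3(BJ)/ma-def2-SVP (with p functions on hydrogen) in a conductor-like polarizable continuum model of acetonitrile. The division between the partners is uneven, in that the electronic distortion energy of partner B at B3LYP-D3(BJ)/ma-def2-SVP (with p functions on hydrogen) in a conductor-like polarizable continuum model of acetonitrile, 19.9 kcal/mol, is larger than that of partner A, 0.2 kcal/mol. With the single-point energy on that same geometry, the calculation arrives at a barrier of 12.6 kcal/mol in electronic energy above the separated molecules at ωB97X-D/def2-TZVP//B3LYP-D3(BJ)/ma-def2-SVP (with p functions on hydrogen) in a conductor-like polarizable continuum model of acetonitrile. The blind forecast of 20.0 kcal/mol for the barrier in electronic energy above the separated molecules at ωB97X-D/def2-TZVP//B3LYP-D3(BJ)/ma-def2-SVP (with p functions on hydrogen) in a conductor-like polarizable continuum model of acetonitrile was 7.4 kcal/mol too high. Across the whole step the computed balance is a reaction energy of -27.2 kcal/mol in electronic energy between the separate, relaxed molecules of the two sides at ωB97X-D/def2-TZVP//B3LYP-D3(BJ)/ma-def2-SVP (with p functions on hydrogen) in a conductor-like polarizable continuum model of acetonitrile.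

What remains is the question of where along the bond changes the saddle point lies, which lengths alone do not answer. For this purpose the charges are IAO charges and the bond orders are of Wiberg's kind, in the IAO basis, at B3LYP-D3(BJ)/ma-def2-SVP (with p functions on hydrogen). The population analysis assigns an O9-C4 bond order of 0.30 at the transition state and a C4-F3 bond order of 0.43. Expressed as progress, O9-C4 has made 31% of its change in bond order, while C4-F3 has made 48% of its change in bond order. The electron count of the two fragments has shifted as well: partner A has given up 0.30 e of charge at the transition state. Over the pair of bonds, the two forming and breaking bonds have made 39% of their change in bond order on average at the transition state. As to position, the blind forecast that the transition state would be central does not hold: this is an early transition state.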